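Start with the groups at the reacting atoms, as drawn here: `C[C:6]#[N+:5][N-:2]c1ccccc1.C[CH:3]=[O:7]>>C[C:6]1=[N:5][N:2](c2ccccc2)[C@H:3](C)[O:7]1`. The step drawn here, read from left to right, is a 1,3-dipolar cycloaddition of a nitrile imine to a carbonyl group. What do you see on the left? In the nitrile imine, `C[C:6]#[N+:5][N-:2]c1ccccc1`, a methyl group stands on C6 and a phenyl group on N2, with N5 between them. C6 is triple-bonded to N5, N5 carries the formal plus charge and N2 the formal minus charge. And its partner? That is acetaldehyde, `C[CH:3]=[O:7]`: C3 bears a methyl group and a hydrogen, and it is double-bonded to O7. Now look at the right side. The product, `C[C:6]1=[N:5][N:2](c2ccccc2)[C@H:3](C)[O:7]1`, is a single molecule with no formal charges, and you can trace its five-membered ring through C6, N5, N2, C3 and O7. Which bonds are new? Two of them: C6-O7 forms, and N2-C3 forms. Which are gone? No atom leaves its partner here; C6-N5 drops to a double bond, and O7-C3 drops to a single bond. What do you find at C3 in the product? It has four different partners, namely a methyl group, a hydrogen, N2 and O7, and the product is drawn with one configuration at that carbon. The energies are electronic, in the gas phase; both levels are run on one set of geometries, from B3LYP-D3(BJ)/def2-SVP; reaction energies are differences between the separate, relaxed molecules of the two sides. This step's reaction energy is -57.0 kcal/mol at M06-2X/def2-TZVP and -59.5 kcal/mol at ωB97M-V/def2-TZVP, a shift of -2.5 kcal/mol. Within the class, over 67 counted steps, the shift has a median of -2.0 kcal/mol, eight of ten from -2.9 kcal/mol to -1.3 kcal/mol; this step is among those counted and lies inside that span. Given a further step of the class, take 2.0 kcal/mol off its reaction energy at M06-2X/def2-TZVP to estimate the one at ωB97M-V/def2-TZVP, allowing 0.9 kcal/mol, that span's farthest reach from its median; what the margin covers is the shift's spread among the counted steps, not the error of either level. This step by the rule: -57.0 kcal/mol less 2.0 kcal/mol comes to -59.0 kcal/mol, against -59.5 kcal/mol at ωB97M-V/def2-TZVP, a gap of 0.5 kcal/mol, inside the margin.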